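Where between its two ends does this step place its saddle point? We put the step on the board: `COC(=O)C[C:5]#[N+:6][CH-:3][C:7](C(F)(F)F)=[CH2:2]>>COC(=O)C[C:5]1=[N:6][CH:3]=[C:7](C(F)(F)F)[CH2:2]1`. As drawn, from left to right, this step is a 1,5-electrocyclisation of a C-vinyl nitrile ylide.

Let us read the drawing atom by atom. On the left we have an open chain: C5 is triply bonded to N6, N6 carries a formal positive charge, and C3 next to it carries a formal negative charge. From C3 the chain runs on to C7, which bears the trifluoromethyl group and is double-bonded to the methylene carbon C2. C5 bears the other arm, a methylene group leading to the ester group. On the right both formal charges are gone, and the product holds a five-membered ring.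

One new bond forms, C5-C2, and it joins the two ends of the chain. Around it the drawing rearranges the rest: C5-N6 goes from triple to double, C7-C2 drops to a single bond, and C3-C7 gains double-bond character. So we have questions for the calculation. How far has C5-C2 come at the saddle point? Where do the neighbouring bonds stand there? What happens to the charge on the two ends? How high is the climb, and where does the step end?

Bond orders are Wiberg bond orders in the IAO basis and charges are IAO charges, at B3LYP-D3(BJ)/def2-SVP. We start with the new bond: the optimised saddle point has a C5-C2 distance of 2.46 Å at the transition state, set against a C5-C2 distance of 1.51 Å at the product end of the path. C5-C2 has made 24% of its change in bond order at the transition state, and the saddle point is early. The neighbouring bonds at this point show C5-N6 with a bond order of 1.92 at the transition state, C7-C2 with a bond order of 1.56 and C3-C7 with a bond order of 1.29. On the other side of the nitrogen we find C3-N6 with a bond order of 1.41. Along the path the bonds change in one stage.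

And the two ends of the new bond? C5 carries -0.03 e on C5 at the reactant end of the path and 0.05 e on C5 at the transition state. C2 has -0.28 e on C2 at the reactant end of the path and -0.31 e on C2 at the transition state.

Now the energy. The setting, unless another is named: electronic energy with zero-point energy, PBE0-D3(BJ)/def2-SVP//B3LYP-D3(BJ)/def2-SVP, the gas phase, with a barrier measured from the minimum at the reactant end of the path. The climb comes out as an 11.5 kcal/mol barrier at PBE0-D3(BJ)/def2-SVP//B3LYP-D3(BJ)/def2-SVP in the gas phase, in electronic energy with zero-point energy, above the minimum at the reactant end of the path. Does a surrounding medium touch this number? The barrier, counted from the reactant at its lowest located minimum, moves by 0.0 kcal/mol on the way from the gas phase into the SMD (solvation model based on density) continuum model of acetonitrile, at B3LYP-D3(BJ)/def2-SVP, in electronic energy: the two values count as about the same. Our last question is where the step ends, and the calculation answers with a reaction energy of -49.0 kcal/mol at PBE0-D3(BJ)/def2-SVP//B3LYP-D3(BJ)/def2-SVP in the gas phase, in electronic energy with zero-point energy, between the minima at the two ends of the path.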